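`O=C(C(F)(F)F)[C:2]1=[CH:8][C@H:3](c2ccccc2)[S:6](=O)(=O)[CH2:9]1>>O=C(C(F)(F)F)[C:2](/[CH:8]=[CH:3]\c1ccccc1)=[CH2:9].O=[S:6]=O`

`C[C:2]1=[CH:8][C@H:3](c2ccccc2)[S:6](=O)(=O)[CH2:9]1>>C[C:2](/[CH:8]=[CH:3]\c1ccccc1)=[CH2:9].O=[S:6]=O`

Taken from left to right as drawn, the one reaction is a cheletropic loss of sulfur dioxide from a 3-sulfolene to a diene and so is the other.

The same skeleton and the same bond changes run through the trifluoroacetyl member and the methyl member, so I note them once. On the left of each stands one molecule, a five-membered ring running C2, C8, C3, S6, C9 and back to C2. S6 is a sulfonyl sulfur with two oxygens, C3 carries the phenyl group, C9 is a methylene, and C8-C2 is the ring double bond. On the right of each stand two molecules: sulfur dioxide, made up of S6 and its two oxygens, and an open-chain diene with the carbon chain C9, C2, C8, C3, ending in the phenyl group on C3.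

C3-S6 breaks and C9-S6 breaks, so S6 is cut off from the carbons and the ring is gone. C3-C8 rises to a double bond, C2-C9 rises to a double bond, and C8-C2 drops to a single bond.

The one thing changed between the members is the group on C2: a trifluoroacetyl group in the trifluoroacetyl member, a methyl group in the methyl member. On both sides of each reaction it sits directly on C2, an atom whose bonds to C8 and C9 change. C2 has no bond to S6 on the left: C9 stands between them one way round the ring, C8 and C3 the other way. On the right, C2 carries the group along with the C2-C9 double bond and the C8-C2 single bond.

Only the medium changes; the reaction energies stay electronic and at B3LYP-D3(BJ)/def2-SVP; either member's reaction energy is a difference between the separate, relaxed molecules of the two sides: right-hand side less left-hand side; structures are not part of the comparison: reactants and products are the gas-phase ones in both media; lower means more negative or less positive, and a lower member is named only where the two differ by more than 1.0 kcal/mol.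

The trifluoroacetyl member has a reaction energy of 11.5 kcal/mol in the gas phase, the methyl member one of 12.1 kcal/mol: too close to call, the difference being 0.6 kcal/mol.

In a conductor-like polarizable continuum model of acetonitrile, 14.7 kcal/mol is computed as the reaction energy of the trifluoroacetyl member, 16.0 kcal/mol as that of the methyl member; the trifluoroacetyl member's reaction energy is the lower of the two, by 1.3 kcal/mol.

Run the methyl member's reaction forwards and the trifluoroacetyl member's backwards, on paper: the energy of that exchange is the methyl member's reaction energy less the trifluoroacetyl member's.

Between the gas phase and the conductor-like model of acetonitrile the shifts in reaction energy are +3.2 kcal/mol for the trifluoroacetyl member, +3.9 kcal/mol for the methyl member; the difference reads +0.6 kcal/mol in the gas phase and +1.3 kcal/mol in the conductor-like model of acetonitrile and so changes by 0.7 kcal/mol.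

For this class the count runs over 365 pairs, which draw on 285 reactions: one reaction energy shifts by 3.2 kcal/mol and a pair's difference by 0.5 kcal/mol (median sizes); in eight pairs out of ten the difference changes by 0.9 kcal/mol at most; 269 pairs can be ranked in the gas phase, and in the conductor-like model of acetonitrile the ranking is unchanged in 258, reversed in none and lost, as too close, in 11; this pair was itself counted.

Looking ahead to the next pair of this class, take the difference as it stands in the gas phase and use that value in the conductor-like model of acetonitrile: eight pairs out of ten stay within 0.9 kcal/mol; the lower member stays the lower in 258 of 269 pairs that can be ranked; one reaction energy alone shifts by 3.2 kcal/mol in the median, at least double the 0.5 kcal/mol of a difference; whether the continuum model is right in itself, these counts do not say.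

For this pair the rule is off by 0.7 kcal/mol, a miss within the 0.9 kcal/mol that covers eight pairs in ten; in the gas phase no lower member can be named, while in the conductor-like model of acetonitrile the trifluoroacetyl member lies lower.

How often such an estimate holds was counted on some computed cases of the class; for further cases it may hold less often.

B3LYP-D3(BJ)/def2-SVP puts the gas-phase reaction energies too low: on the same geometries ωB97M-V/def2-TZVP gives +19.0 kcal/mol for the trifluoroacetyl member and +20.7 kcal/mol for the methyl member. By those values the trifluoroacetyl member has the lower reaction energy.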